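`C/[C:1](CC#N)=[S+:9]\[O-:7].COC(=O)[CH:3]=[CH2:2]>>COC(=O)[C@H:3]1[O:7][S:9][C@:1](C)(CC#N)[CH2:2]1`

`CCC/[C:1](C)=[S+:9]/[O-:7].COC(=O)[CH:3]=[CH2:2]>>CCC[C@:1]1(C)[S:9][O:7][C@@H:3](C(=O)OC)[CH2:2]1`

The pair shown is made of two reactions of a single class: from left to right as drawn, a 1,3-dipolar cycloaddition of a sulfine (a thiocarbonyl oxide) to an alkene each time.

One group separates the two reactions: the cyanomethyl member carries a cyanomethyl group on C1 where the propyl member carries a propyl group. On the left-hand side of each stand two separate molecules. One is the sulfine, in which C1 is double-bonded to S9, S9 bears a formal positive charge, and O7, attached to S9, bears a formal negative charge; C1 also holds a methyl group. The other, identical in both members, is methyl acrylate: an alkene with its terminal methylene carbon C2 double-bonded to C3, and a methyl ester group on C3. On the right-hand side of each stands one neutral molecule with a five-membered ring running through C1, S9, O7, C3 and C2. Its new bonds are C1-C2 and O7-C3. C1-S9 drops to a single bond, C2-C3 drops to a single bond, and the two formal charges are gone. The changed group sits directly on C1 on both sides: on the left-hand side on a carbon of the C1-S9 double bond, on the right-hand side on a ring carbon bonded to S9 and C2.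

Lower means more negative or less positive, and a lower member is named only where the two differ by more than 1.0 kcal/mol; the four numbers rest on the structures optimised at B3LYP-D3(BJ)/def2-SVP, on which the harmonic frequencies are computed at the same level; neither the level nor the medium changes: each number is a reaction energy at B3LYP-D3(BJ)/def2-SVP in the gas phase; right-hand side less left-hand side, taken between the separate, relaxed molecules of the two sides: that is either member's reaction energy; a molecule's zero-point-corrected energy takes in, beside the electronic energy, the energy that its harmonic vibrations keep at absolute zero.

The cyanomethyl member's reaction energy in electronic energy amounts to -36.9 kcal/mol, the propyl member's to -34.5 kcal/mol; the cyanomethyl member's reaction energy is the lower of the two, by 2.4 kcal/mol.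

In the zero-point-corrected energy, -32.4 kcal/mol is computed as the reaction energy of the cyanomethyl member, -30.1 kcal/mol as that of the propyl member; the cyanomethyl member's reaction energy is the lower of the two, by 2.3 kcal/mol.

Run the propyl member's reaction forwards and the cyanomethyl member's backwards, on paper: the energy of that exchange is the propyl member's reaction energy less the cyanomethyl member's.

On going from electronic energy to the zero-point-corrected energy the reaction energy of the cyanomethyl member shifts by +4.5 kcal/mol, the one of the propyl member by +4.4 kcal/mol; with its sign, the difference is +2.4 kcal/mol before and +2.3 kcal/mol after the change, 0.1 kcal/mol apart.

The count for this class covers 480 pairs built from 376 reactions: a pair's difference changes by a median of 0.2 kcal/mol, against 4.8 kcal/mol for a reaction energy alone, both as sizes; in eight pairs out of ten the change is 0.4 kcal/mol or less; for the 374 pairs that can be ranked in electronic energy, the ranking in the zero-point-corrected energy is the same in 360, reversed in none and too close to call in 14; this pair was itself counted.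

If the pair is a new one of this class, the difference in electronic energy is kept as the estimate in the zero-point-corrected energy, with 0.4 kcal/mol either way covering eight cases out of ten; the ranking is kept in 360 of 374 ranked pairs; one reaction energy alone shifts by 4.8 kcal/mol in the median, at least double the 0.2 kcal/mol of a difference; the 0.4 kcal/mol reflects how the differences scatter, not how accurate the harmonic treatment is.

This pair: a change of 0.1 kcal/mol in the difference, within the 0.4 kcal/mol that covers eight pairs in ten; and the cyanomethyl member keeps the lower reaction energy from electronic energy to the zero-point-corrected energy.

How often such an estimate holds was counted on some computed cases of the class; for further cases it may hold less often.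

The def2-SVP basis is too small for the bonds of oxidised sulfur. B3LYP-D3(BJ)/def2-SVP puts the electronic reaction energies too low: on the same geometries ωB97M-V/def2-TZVP gives -30.5 kcal/mol for the cyanomethyl member and -27.4 kcal/mol for the propyl member.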